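What could the forecaster see, and what stayed hidden from it? It had the drawn structures, the bonds that change and the question asked, and it saw no number of the calculation. The reaction as drawn is `CC(=O)N(C)c1c[cH:9][cH:11][cH:7][c:8]1[O:2][CH2:3][CH:1]=[CH2:4]>>CC(=O)N(C)C1=C[CH:9]=[CH:11][C@@H:7]([CH2:4][CH:1]=[CH2:3])[C:8]1=[O:2]`. As drawn, from left to right, this step is a Claisen-type [3,3]-sigmatropic rearrangement of an allyl vinyl or allyl aryl ether, sulfide or amine. What does the drawing itself tell? The ether oxygen O2 sits on the ring carbon C8 and carries an allyl chain running C3, C1, C4. One ring neighbour of C8 bears an amide nitrogen with a methyl and an acetyl group. The other neighbour is C7, which carries a hydrogen. On the right of the arrow, C7-C4 is a new bond and O2-C3 is broken. C8-O2 rises to a double bond, C3-C1 rises to a double bond, and C1-C4 drops to a single bond. C7 now holds both its hydrogen and the allyl chain.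

The forecaster reasoned that the product would have surrendered the sextet of the ring and that the climb would have to pay for this. The amide nitrogen was thought to be a weak donor that would neither speed nor slow the shift much. The forecaster judged that the boat arrangement of the six ring atoms would suffer from eclipsing and from poorer overlap than a chair. The forecaster inferred a single figure for the barrier from these considerations. It expected the forming C7-C4 to be long at the transition state. It expected O2-C3 to be stretched beyond its normal length and still shorter than the forming bond. The forecaster concluded that the transition state would be central.

Before any energy can be weighed, its terms have to be fixed. Here the level is ωB97M-V/def2-TZVP//B3LYP-D3(BJ)/def2-SVP in the gas phase, energies are told in enthalpy and a barrier is measured from the minimum at the reactant end of the path, save where something else is named. This step's numbers are for its boat transition state. How high is the climb? The calculation gives a barrier of 42.3 kcal/mol in enthalpy above the minimum at the reactant end of the path at ωB97M-V/def2-TZVP//B3LYP-D3(BJ)/def2-SVP in the gas phase. The blind forecast of 37.0 kcal/mol for the barrier in enthalpy above the minimum at the reactant end of the path at ωB97M-V/def2-TZVP//B3LYP-D3(BJ)/def2-SVP in the gas phase was 5.3 kcal/mol too low. And what separates the two ends of the path? Between them stands a reaction energy of 10.3 kcal/mol in enthalpy between the minima at the two ends of the path at ωB97M-V/def2-TZVP//B3LYP-D3(BJ)/def2-SVP in the gas phase. Is the top of the climb a genuine saddle point? The optimised structure has a single imaginary frequency of 329i cm-1, and the path runs in one stage.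

Now the geometry, starting from the bond that forms. Its final value is a C7-C4 distance of 1.57 Å at the product end of the path. The saddle point has a C7-C4 distance of 2.29 Å at the transition state. The forecast of 2.25 Å for C7-C4 was 0.04 Å too short, which counts as a hit. What of the bond that breaks? It begins with an O2-C3 distance of 1.42 Å at the reactant end of the path. In the computed saddle point there stands an O2-C3 distance of 2.22 Å at the transition state. The forecast of 1.95 Å for O2-C3 was 0.27 Å too short.

Distances leave a further question open, and the bonding has to answer it. By bond order is meant the Wiberg bond order in the IAO basis, by charge the IAO charge, at B3LYP-D3(BJ)/def2-SVP. The two bonds in question have a bond order of 0.33 for C7-C4 at the transition state and a bond order of 0.24 for O2-C3. The neighbouring bonds of the ring of atoms also need checking, and there the saddle point holds a bond order of 1.47 for C8-O2, a bond order of 1.53 for C3-C1 and a bond order of 1.43 for C1-C4. What happens to the charge on the two atoms of the breaking bond? The starting structure has -0.33 e on O2 at the reactant end of the path and -0.04 e on C3. The saddle point has -0.45 e on O2 at the transition state and -0.16 e on C3.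

How far has each bond come? C7-C4 has made 35% of its change in bond order, and O2-C3 has made 74% of its change in bond order. At the transition state, C7-C4 is less advanced than O2-C3, and along the path O2-C3 changes before C7-C4. The last thing to ask is where the saddle point lies on the path. The two forming and breaking bonds have made 54% of their change in bond order on average at the transition state, with a synchronicity of 0.64 at the transition state. The blind forecast that the transition state would be central holds: the transition state is central.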